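`Fc1ccc([C:8]2=[C:10](Cl)[C:9](=[O:7])[C:6](=[O:5])[O:2]2)cc1`

What does exchanging the group on C8 do to the barrier and to the transition state when a five-membered ring opens and gives off carbon monoxide?

The two structures differ at one position: C8 carries a 4-fluorophenyl group in `[O:5]=[C:6]1[O:2][C:8](c2ccc(F)cc2)=[C:10](Cl)[C:9]1=[O:7]` and an acetyl(methyl)amino group in `CC(=O)N(C)[C:8]1=[C:10](Cl)[C:9](=[O:7])[C:6](=[O:5])[O:2]1`. The rest of the molecule is common to both. O2 joins C6 and C8, C6 bears O5 and joins C9, C9 bears O7 and joins C10, and C10 bears the chlorine and joins C8. Two bonds break, O2-C6 and C6-C9, and C6 leaves with O5 as carbon monoxide. In the open chain, O2-C8 rises to a double bond, C10-C8 drops to a single bond and C9-C10 rises to a double bond; in the carbon monoxide, C6-O5 rises to a triple bond. The varied group therefore stands on an atom that keeps all its neighbours, and that atom is next to O2, one end of a breaking bond.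

How high is the barrier in each member? Which breaking bond has come further at the transition state, and does the group alter that? Where does each step end?

Unless something else is named, an energy here is an electronic energy at ωB97M-V/def2-TZVP on geometries from B3LYP-D3(BJ)/def2-SVP in the gas phase, and a barrier is counted from the reactant at its lowest located minimum. In the calculation, from the 4-fluorophenyl member to the acetyl(methyl)amino member the barrier in electronic energy above the reactant at its lowest located minimum at ωB97M-V/def2-TZVP//B3LYP-D3(BJ)/def2-SVP in the gas phase goes down by 6.5 kcal/mol, from 33.0 kcal/mol to 26.5 kcal/mol.

Now the transition states, bond by bond; bond orders are Wiberg bond orders in the IAO basis, at B3LYP-D3(BJ)/def2-SVP. O2-C6 comes up for inspection here, being the breaking bond next to the atom that carries the group. At the transition state of the 4-fluorophenyl member, O2-C6 is further along than C6-C9, and at the transition state of the acetyl(methyl)amino member, O2-C6 is further along than C6-C9. Across the two structures, the two members are about the same in the mean share of their change in bond order that the two breaking bonds have made, the share of its change in bond order that O2-C6 has made and the synchronicity, all at the transition state.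

Then comes C6-C9, a bond with neither atom attached to C8. Here the computed structures part: the share of its change in bond order that C6-C9 has made at the transition state of the 4-fluorophenyl member, 66%, is larger than that at the transition state of the acetyl(methyl)amino member, 59%. For the place of the saddle point on the path, the transition state is late in both members.

Each step ends with carbon monoxide and the open chain, and the reaction energy in electronic energy between the separate, relaxed molecules of the two sides at ωB97M-V/def2-TZVP//B3LYP-D3(BJ)/def2-SVP in the gas phase for the 4-fluorophenyl member, 20.5 kcal/mol, is higher than that for the acetyl(methyl)amino member, 13.4 kcal/mol.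

Finally, the two barriers once again: the barrier in electronic energy above the reactant at its lowest located minimum at B3LYP-D3(BJ)/def2-SVP in the gas phase for the acetyl(methyl)amino member, 28.3 kcal/mol, is lower than that for the 4-fluorophenyl member, 35.4 kcal/mol.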